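Take this reaction with me: `C[C:10]1=[CH:11][CH:5]=[C:7](C(=O)C(F)(F)F)[CH2:9][CH2:8]1.N#C/[CH:1]=[CH:4]/C#N>>C[c:10]1[cH:11][cH:5][c:7](C(=O)C(F)(F)F)[cH:9][cH:8]1.N#C[CH2:1][CH2:4]C#N`.

Two bonds form here, H9-C1 and H8-C4, and two bonds break, H9-C9 and C8-H8. The step drawn here, read from left to right, is a transfer of two hydrogens from a dihydroarene to an alkene, drawn as one step.

Now read the structures with me. The ring of `C[C:10]1=[CH:11][CH:5]=[C:7](C(=O)C(F)(F)F)[CH2:9][CH2:8]1` has six atoms. H9 is on C9 and H8 is on C8, and C9 and C8 are neighbours in that ring. C7 carries the trifluoroacetyl group and C10 the methyl group. In `N#C/[CH:1]=[CH:4]/C#N`, C1 and C4 are the two atoms of the double bond, and each carries a cyano group. H9 goes to C1 and H8 goes to C4. Across the arrow, C1-C4 drops to a single bond, which you can read in `N#CCCC#N`. The ring of `C[c:10]1[cH:11][cH:5][c:7](C(=O)C(F)(F)F)[cH:9][cH:8]1` has given up H9 and H8 and is a benzene ring, with the same two groups on C7 and C10.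

You will now follow the path through the four bonds that change, and by bond order is meant the Wiberg bond order in the IAO basis, by charge the IAO charge. Unless something else is named, an energy here is an electronic energy at B3LYP-D3(BJ)/def2-SVP in the gas phase and a barrier is counted from the complex of the two partners.

Now look at H9 and H8, and at the carbons C1 and C4 that receive them: the point at 4% of the stretch of the path in which the bonds change has an electronic energy at B3LYP-D3(BJ)/def2-SVP in the gas phase of 13.8 kcal/mol above the complex of the two partners, with 1.93 Å for H9-C1 (bond order 0.05), 1.97 Å for H8-C4 (0.05), 1.10 Å for H9-C9 (0.87), 1.11 Å for C8-H8 (0.88).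

Now take C9 and C8, the two ring atoms that give up these hydrogens: the point at 50% of that stretch has an energy of 28.7 kcal/mol, with 1.45 Å for H9-C1 (bond order 0.38), 1.49 Å for H8-C4 (0.35), 1.30 Å for H9-C9 (0.52), 1.29 Å for C8-H8 (0.54). The point at 50% of that stretch is not the path's end: its energy stands 63.6 kcal/mol above the minimum at the product end of the path. The calculation gives a -34.9 kcal/mol reaction energy in electronic energy between the minima at the two ends of the path at B3LYP-D3(BJ)/def2-SVP in the gas phase.

How high is the barrier? The climb comes out as a barrier of 28.7 kcal/mol in electronic energy above the complex of the two partners at B3LYP-D3(BJ)/def2-SVP in the gas phase, and right beside it stands a barrier of 35.9 kcal/mol in electronic energy above the complex of the two partners at ωB97M-V/def2-TZVP//B3LYP-D3(BJ)/def2-SVP in the gas phase.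

Where does the transition state lie? 50% of the stretch of the path in which the bonds change lies before the transition state. Early or late is judged here by the bond orders: on average the four forming and breaking bonds have come 42% of their way at the transition state (early under 40%, late over 60%), which makes it central; the place on the way, in per cent of the stretch, is a second measure.

Do the bonds change together or one after the other? Along the path H9-C1 and H8-C4 change together, and along the path H9-C9 and C8-H8 change together. Along the path the bonds change in one stage.

Follow H9 from C9 to C1: H9-C9 is half changed at 52% of the stretch of the path in which the bonds change, and H9-C1 is half changed at 53% of that stretch. Follow H8 from C8 to C4: C8-H8 is half changed at 54% of that stretch, and H8-C4 is half changed at 55% of that stretch.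

And how do the pairs stand at the transition state? At the transition state, H9-C1 and H8-C4 are about equally far along, and H9-C9 and C8-H8 are about equally far along at the transition state.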